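Notes to self, reaction as drawn: `CCc1nc2c(C)cc(C)nc2n1Cc1ccc([C@H](c2ccccc2)[CH:7]C)o1.N#C[CH:1]=[CH2:6]>>CCc1nc2c(C)cc(C)nc2n1Cc1ccc([C@H](c2ccccc2)[C@H:7](C)[CH2:6][CH:1]C#N)o1`. In the substrate, C7 is the radical carbon. It carries a methyl group and one hydrogen, and its neighbour is a stereocentre bearing a phenyl ring and a furan ring. In the acrylonitrile, C6 is the methylene end of the alkene, with two hydrogens, and C1 carries one hydrogen and the cyano group. The step is an attack of a carbon radical on an alkene with an acceptor group. C7-C6 is the new bond, and C6-C1 drops to a single bond. In the product, C7 is a stereocentre bearing the methyl group, and the radical carbon is C1, next to the cyano group.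

Open questions for the transition state: how far apart are C7 and C6, and how far has the alkene bond stretched? The transition state has C7-C6 of length 2.32 Å in the transition state and a C6-C1 distance of 1.35 Å at the saddle point. For comparison, the computation gives a C6-C1 distance of 1.33 Å at the reactant end of the path and a C6-C1 distance of 1.49 Å at the product end of the path, next to a C7-C6 distance of 1.53 Å at the path's end.

Next questions: how high does the barrier lie, and where does the step finish? Now the energies: counting starts at the complex of the two partners, in gas-phase free energy (low modes treated after Grimme, 298 K, 1 atm). Both energies and geometries were obtained with OrbMol v2, a neural network potential. For this addition, the computation yields a 7.2 kcal/mol barrier. The step closes with a reaction energy of -24.6 kcal/mol from start to end of the path. The start is one located arrangement of the partners, in one conformer, which need not be the lowest. The potential was trained to match ωB97M-V with def2-TZVPD.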